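I read the drawing. The methyl member runs `C[N:5]=[N+:2]=[N-:8].CS(=O)(=O)[C:9](C)=[CH2:6]>>CS(=O)(=O)[C@:9]1(C)[N:8]=[N:2][N:5](C)[CH2:6]1`. N5 carries a methyl group. C9 carries a methyl group and a methylsulfonyl group. C6 is a methylene end. The vinyl member takes `C=C[N:5]=[N+:2]=[N-:8]` in place of `C[N:5]=[N+:2]=[N-:8]`, with the same alkene `[CH2:6]=[C:9](C)S(C)(=O)=O`. One thing changes: the group on N5. That group sits directly on a reacting atom. N5-C6 forms and N8-C9 forms, and a ring of five atoms closes.

What should the change do? The forecaster reasoned that the alkene would draw on the highest occupied orbital of the azide. The forecaster argued that a methyl group would raise that orbital a little. The forecaster expected a vinyl group to conjugate with the azide and to lose part of that conjugation at the transition state. It thought the vinyl azide would also be the weaker donor. The forecaster concluded that the methyl member would have the lower barrier, and it guessed a figure for the gap.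

What follows is electronic energy at ωB97M-V/def2-TZVP on geometries from B3LYP-D3(BJ)/def2-SVP in the gas phase, with each barrier counted from the separated molecules, wherever nothing else is named. The blind forecast that the methyl member would have the lower barrier holds: the barrier in electronic energy above the separated molecules at ωB97M-V/def2-TZVP//B3LYP-D3(BJ)/def2-SVP in the gas phase for the methyl member, 16.2 kcal/mol, is lower than that for the vinyl member, 19.0 kcal/mol. On the size of the gap, the blind forecast of 2.5 kcal/mol for the gap by which the methyl member would lie below the other, both barriers taken in electronic energy above the separated molecules at ωB97M-V/def2-TZVP//B3LYP-D3(BJ)/def2-SVP in the gas phase, came out 0.3 kcal/mol too small, which counts as a hit. I fix the difference between the members: the barrier in electronic energy above the separated molecules at ωB97M-V/def2-TZVP//B3LYP-D3(BJ)/def2-SVP in the gas phase of the vinyl member lies 2.8 kcal/mol above that of the methyl member.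

Now the saddle points. How far along the path does each one stand? The transition state is early in both members. I take N5-C6 next, the bond on the atom that carries the change. N5-C6 at the transition state of the methyl member, 2.09 Å, is shorter than that bond at the transition state of the vinyl member, 2.13 Å. Then I turn to N8-C9 at the far end of the azide, and to the progress of both new bonds. The bond orders are of Wiberg's kind, in the IAO basis, at B3LYP-D3(BJ)/def2-SVP. The two members are about the same in the N8-C9 distance and the mean share of their change in bond order that the two forming bonds have made, all at the transition state.

I set the two bonds of each member side by side. For the methyl member, N8-C9 at the transition state of the methyl member, 2.24 Å, is longer than N5-C6, 2.09 Å. For the vinyl member, N5-C6 at the transition state of the vinyl member, 2.13 Å, is shorter than N8-C9, 2.22 Å. N5-C6 and N8-C9 are about equally far along at the transition state of the vinyl member.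

How evenly do the forming bonds change? The methyl member shows a synchronicity of 0.90 at the transition state of the methyl member. The vinyl member shows a synchronicity of 0.95 at the transition state of the vinyl member.

Where does the step end? The reaction energy in electronic energy between the separate, relaxed molecules of the two sides at ωB97M-V/def2-TZVP//B3LYP-D3(BJ)/def2-SVP in the gas phase for the vinyl member, -34.7 kcal/mol, is lower than that for the methyl member, -33.2 kcal/mol.

One last look at the pair: the barrier in electronic energy above the separated molecules at B3LYP-D3(BJ)/def2-SVP in the gas phase for the vinyl member, 11.7 kcal/mol, is higher than that for the methyl member, 9.8 kcal/mol.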